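`[CH:7]#[N+:6][O-:1].C[C:2](C(F)(F)F)=[O:8]`

Two bonds have to be made, C7-O8 and O1-C2, and none of the drawn bonds has to be broken: `[CH:7]#[N+:6][O-:1].C[C:2](C(F)(F)F)=[O:8]>>C[C@@:2]1(C(F)(F)F)[O:1][N:6]=[CH:7][O:8]1`. As drawn, from left to right, this step is a 1,3-dipolar cycloaddition of a nitrile oxide to a carbonyl group.

What does each molecule bring to these two bonds? The molecule on the left, `[CH:7]#[N+:6][O-:1]`, is a chain of three heavy atoms. C7 bears one hydrogen and a triple bond to N6, N6 carries a formal positive charge, and O1, at the other end of the chain, carries a formal negative charge. The second molecule, `C[C:2](=[O:8])C(F)(F)F`, is a ketone. Its carbonyl carbon C2 bears a methyl group and a trifluoromethyl group, and it is joined to O8 by a double bond.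

Which end of the chain goes to which atom of the carbonyl group? C7 is joined to O8, and O1 is joined to C2. Both new bonds therefore link a carbon to an oxygen.

What becomes of the multiple bonds? C7-N6 drops to a double bond. O8-C2 drops to a single bond.

What is new in the product, `C[C@:2]1(C(F)(F)F)[O:8][CH:7]=[N:6][O:1]1`? A ring of five atoms has closed, and the formal charges are gone. C2 now bears four different groups, the methyl group, the trifluoromethyl group and the two ring oxygens O1 and O8, and it is drawn with one configuration. C7 still bears its hydrogen and now stands between O8 and N6.

Geometries from B3LYP-D3(BJ)/def2-SVP; on them electronic energies in the gas phase, barriers from the separated molecules. This step's barrier is 15.1 kcal/mol at B3LYP/def2-SVP and 10.3 kcal/mol at B3LYP-D3(BJ)/def2-SVP: it moves by -4.8 kcal/mol. Eight of ten of the 47 steps of its class computed alike show a move between -6.6 kcal/mol and -4.8 kcal/mol, with a median of -5.5 kcal/mol: this step lies at the upper edge of that span. A next step of this class computed alike: its barrier at B3LYP/def2-SVP plus the class's median, give or take 1.1 kcal/mol, is what to expect at B3LYP-D3(BJ)/def2-SVP: it held in eight of ten or more of these steps. This step's own sum, 9.6 kcal/mol, misses its barrier at B3LYP-D3(BJ)/def2-SVP by 0.7 kcal/mol: within the allowance; with nothing added the two barriers lie 4.8 kcal/mol apart; this step is one of the 47 steps counted.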